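`Fc1ccccc1[C:5]1=[CH:6][C@@H:4]2O[C@H:9]1[CH:7]=[CH:1]2`

The bonds that have to break are C4-C1 and C9-C7, in the reaction `Fc1ccccc1[C:5]1=[CH:6][C@@H:4]2O[C@H:9]1[CH:7]=[CH:1]2>>Fc1ccccc1-[c:5]1[cH:6][cH:4]o[cH:9]1.[CH:1]#[CH:7]`. As drawn, from left to right, this step is a retro-Diels-Alder loss of an alkyne from a 7-oxanorbornadiene to a furan. The reactant is a bridged bicycle with C4 and C9 as its bridgehead carbons. Three bridges join these two atoms: the oxygen, the two-carbon unit C6-C5, and the two-carbon unit C7-C1. Each of the two units is a double bond in the reactant. Each bridgehead carries one hydrogen, as do C6, C7 and C1, while C5 carries an ortho-fluorophenyl group. The product side holds two separate molecules. One is a furan, a five-membered ring of one oxygen and four carbons, with the ortho-fluorophenyl group on one ring carbon. In this furan, C4 and C9 are the two carbons bonded to oxygen, and C5 is bonded to C9 and C6. The other molecule is acetylene, made up of C1 and C7 with one hydrogen each, and C7-C1 is a triple bond there. Within the furan as drawn, C4-C6 rises to a double bond, C5-C9 rises to a double bond, and C6-C5 drops to a single bond. No link appears between atoms that were unbonded in the reactant.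

Reaction energies are differences between the separate, relaxed molecules of the two sides; all energies are electronic energies in the gas phase; one set of geometries, optimised at B3LYP-D3(BJ)/def2-SVP, serves both levels. From B3LYP-D3(BJ)/def2-SVP to B3LYP-D3(BJ)/def2-TZVP this step's reaction energy goes from 14.9 kcal/mol to 10.6 kcal/mol; the shift is -4.3 kcal/mol. In this class, with 242 steps counted, the median shift is -4.5 kcal/mol, with eight of ten between -6.1 kcal/mol and -3.8 kcal/mol; this step, one of those counted, lies inside that span. On a further step of the class, take 4.5 kcal/mol off the value at B3LYP-D3(BJ)/def2-SVP, and the result estimates that step's reaction energy at B3LYP-D3(BJ)/def2-TZVP, allowing 1.6 kcal/mol, as far as that span reaches from the median; the margin tells how well the one level can stand in for the other in this class, not how accurate either is. Applied to this step, the rule turns 14.9 kcal/mol into 10.4 kcal/mol (less 4.5 kcal/mol), against 10.6 kcal/mol at B3LYP-D3(BJ)/def2-TZVP, a gap of 0.2 kcal/mol, inside the margin.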